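The bonds to look for in `C[S@@:1]([CH2:9][C:3](Cl)=[CH2:2])=[N:7]C(=O)c1c(F)c(F)c(F)c(F)c1F>>C[S:1][N:7](C(=O)c1c(F)c(F)c(F)c(F)c1F)[CH2:2][C:3](Cl)=[CH2:9]` are C2-N7, which has to be made, and C9-S1, which has to be broken. The step drawn here, read from left to right, is a [2,3] rearrangement of an allyl sulfilimine to an N-allyl sulfenamide. In the reactant the sulfur S1 has three neighbours: a methyl group, the methylene carbon C9, and the nitrogen N7, joined to it by a double bond. S1 is drawn with a defined configuration. N7 carries no hydrogen; its other bond goes to the carbonyl carbon of a pentafluorobenzoyl group, a benzene ring with a fluorine on each of the five positions left free by the carbonyl. C9 is joined to C3, and C3 bears a chlorine and a double bond to the terminal methylene carbon C2. Read from the nitrogen outward, the reacting atoms make one chain, N7, S1, C9, C3, C2, and the new bond joins its two ends. In the product C2 is a methylene carbon between N7 and C3. C2-C3 drops to a single bond and C3-C9 rises to a double bond, and C9 is now the terminal methylene carbon on C3, the carbon that bears the chlorine. The sulfur-nitrogen bond is drawn single here: S1 bears the methyl group and N7, and N7 bears S1, the carbonyl carbon and C2. Gas phase, electronic energies, barriers from the reactant at its lowest located minimum; the geometries come from B3LYP-D3(BJ)/def2-SVP. This step's barrier is 15.4 kcal/mol at B3LYP-D3(BJ)/def2-SVP and 18.8 kcal/mol at B3LYP-D3(BJ)/def2-TZVP: it moves by +3.4 kcal/mol. The median move among 70 steps of its class computed alike is +3.6 kcal/mol; between +2.7 kcal/mol and +4.5 kcal/mol fall eight of ten moves: this step lies inside that span. For a next step computed alike, put the B3LYP-D3(BJ)/def2-TZVP barrier at the B3LYP-D3(BJ)/def2-SVP barrier plus the class's median, allowance 0.9 kcal/mol: eight of ten or more of the steps counted came within the allowance. With no median added, this step's two barriers, 15.4 kcal/mol and 18.8 kcal/mol, are 3.4 kcal/mol apart; the sum comes to 19.0 kcal/mol with the median, 0.2 kcal/mol away: within the allowance. The 70 steps counted do not include this step.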